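Bonds to make and break, by label, in `CC(C)Oc1cccc[c:3]1-[c:4]1[n:1][o:7][c:6](=O)[o:2]1>>CC(C)Oc1cccc[c:3]1[N:1]=[C:4]=[O:2].O=[C:6]=[O:7]`: C3-N1 is new, and C3-C4, N1-O7 and C6-O2 are gone.

The step drawn here, read from left to right, is a loss of carbon dioxide from a dioxazolone to an isocyanate (the Lossen type).

Notes on the left side, which is one molecule. It has a benzene ring with two substituents on neighbouring ring carbons: an isopropoxy group and a five-membered heterocycle. That heterocycle is the dioxazolone, with two ring carbons, two ring oxygens and one ring nitrogen. By label, its atoms run C4, N1, O7, C6, O2 and back to C4. C3 is the benzene carbon bonded to C4, and the ring carbon next to C3 carries the isopropoxy oxygen. C4 has three neighbours, C3, N1 and O2, and bears no hydrogen. N1 has two neighbours, C4 and O7. C6 is a carbonyl carbon: its third oxygen is unlabelled and lies outside the ring, while O7 and O2 are its ring neighbours.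

The right side has two separate molecules. One is the aryl isocyanate, with the same isopropoxy-bearing benzene ring. There C3 carries N1, N1 is double-bonded to C4, and C4 is double-bonded to O2, a terminal oxygen. The other is carbon dioxide, built from C6, O7 and the unlabelled oxygen. C4-O2 rises to a double bond. O7-C6 rises to a double bond as well.

One set of geometries, optimised at B3LYP-D3(BJ)/def2-SVP, serves both levels; a reaction energy is the difference between the separate, relaxed molecules of the two sides; the energies are electronic, in the gas phase.

The reaction energy of this step is -44.2 kcal/mol at B3LYP-D3(BJ)/def2-SVP, -47.9 kcal/mol at B3LYP-D3(BJ)/def2-TZVP: a shift of -3.7 kcal/mol.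

Among the 256 steps counted for this class, the median shift is -3.9 kcal/mol and eight of ten fall between -4.5 kcal/mol and -3.5 kcal/mol; among those counted, this step lies inside that span.

With a further step of this class in hand, the class's rule gives its reaction energy at B3LYP-D3(BJ)/def2-TZVP as the one at B3LYP-D3(BJ)/def2-SVP less 3.9 kcal/mol, allowing 0.6 kcal/mol, that span's farthest reach from its median; what the margin covers is the shift's spread among the counted steps, not the error of either level.

Applied to this step, the rule turns -44.2 kcal/mol into -48.1 kcal/mol (less 3.9 kcal/mol); at B3LYP-D3(BJ)/def2-TZVP the calculation gives -47.9 kcal/mol, 0.2 kcal/mol away, inside the margin.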